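What barrier and what transition-state lengths belong to the step `[C@H:6]1([O:1][C:9](C)=[O:7])CC[C@@H]([CH2:5]1)n1c2ncnc(c2c(n1)Oc1nccc(C(F)(F)F)c1)N>>[O:1]=[C:9]([OH:7])C.c1nc(Oc2nn([C@H]3CC[CH:6]=[CH:5]3)c3ncnc(N)c32)cc(c1)C(F)(F)F`?

The forecaster could see the structures and the bonds that change, and it could see no number of the calculation. The drawing shows a loss of acetic acid from an acetate. The reactant holds a five-membered carbon ring. The acetate oxygen O1 stands on ring carbon C6, the neighbouring ring carbon C5 carries H5, and the next ring carbon carries a ring nitrogen of the bicyclic heterocycle. As drawn, O7-H5 forms, and O1-C6 and C5-H5 break. C9-O7 turns into a single bond, C9-O1 becomes a double bond, and C6-C5 becomes a double bond in the ring.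

The forecaster pictured one concerted cyclic transition state, with O7 pulling H5 off C5 and O1-C6 breaking. It reasoned that cleavage of O1-C6 should run ahead of the proton transfer. The forecaster pictured partial positive charge on C6 and negative charge on the departing acetate. The forecaster reasoned that a secondary centre could bear such charge reasonably well, and it expected O1-C6 to stretch accordingly. It thought O7 quite basic in an ion-pair-like arrangement, and it expected a moderate stretch of C5-H5. The forecaster reasoned that the five-membered ring should help, and it pictured H5 and the acetate lying almost syn-periplanar with little distortion. It thought the secondary carbon should lower the barrier as well. The forecaster judged that the nitrogen substituent would slightly disfavour positive charge at C6, and it thought that substituent would make H5 a little more acidic. It expected these two influences to cancel largely, with a small net penalty or none. The forecaster reasoned that the gas phase would offer nothing to stabilise charge separation, and it expected the barrier to pay for that.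

The neural network potential OrbMol v2 gave the coordinates and energies. The potential approximates ωB97M-V/def2-TZVPD. A small network taught on similar steps at the potential's target DFT level corrected the electronic energies. The scale is gas-phase electronic energy, from the path's first minimum. The two sides of the step are set apart by a reaction energy that comes to 9.1 kcal/mol between the minima at either end, the products staying together as one complex. The height of the step comes out as a 43.3 kcal/mol barrier. The blind guess of 47.0 kcal/mol for the barrier ended up 3.7 kcal/mol too high. The barrier rests on one starting conformer.

The Wiberg bond orders stem from GFN2-xTB. The three bonds that form or break show a bond order of 0.34 for O7-H5 at the saddle point, a bond order of 0.30 for O1-C6 and a bond order of 0.47 for C5-H5. The other three bonds named above carry a bond order of 1.41 for C9-O7, a bond order of 1.49 for C9-O1 and a bond order of 1.36 for C6-C5.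

For the bond that forms to H5, the computation finds O7-H5 at 1.32 Å at the transition state, set beside O7-H5 measuring 0.98 Å at the product end. The breaking carbon-oxygen bond appears as O1-C6 measuring 1.45 Å in the path's first minimum. Beside it stands O1-C6 measuring 2.05 Å at the saddle point. The forecast of 2.20 Å for O1-C6 turned out 0.15 Å too long. Turning to the hydrogen on the ring, the optimised structures give C5-H5 measuring 1.09 Å at the path's reactant end. Opposite that value stands C5-H5 measuring 1.30 Å in the transition state. The guess of 1.28 Å for C5-H5 was 0.02 Å too short. The electronic energies hold no zero-point energy, and a hydrogen moves in this step.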